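`C=[C:1](O)[C:3](=C)/[C:9](C)=[CH:8]\[NH2:2]`

Bonds to make and break, by label: C1-H2, N2-H2, C1-C3. The step as drawn: `C=[C:1](O)[C:3](=C)/[C:9](C)=[CH:8]\[NH2:2]>>[H]/[N:2]=[CH:8]/[C:9](C)=[C:3]=C.C=[CH:1]O`. A class here gathers steps in which the same bonds change; in this step a carbon-hydrogen bond forms, a carbon-carbon bond breaks, a hydrogen-nitrogen bond breaks, a carbon-carbon single bond becomes a double bond, a carbon-nitrogen single bond becomes a double bond and a carbon-carbon double bond becomes a single bond; its fellow members are steps that start from one molecule, from a public data set, recomputed here. In the steps of one class the same bonds change and the same ones share an atom; the members have at most 9 non-hydrogen atoms.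

The reactant is a single open chain with an enol at one end and an amine at the other. C1 carries the hydroxyl group and a methylene end, and a single bond joins it to C3. C3 carries a second methylene end and is joined to C9, which bears a methyl group and is double-bonded to C8. C8 carries one hydrogen and the amino group, whose nitrogen is N2, and H2 is one of the two hydrogens on N2. As drawn, C3 and N2 stand cis across the double bond between C9 and C8.

H2 passes from N2 to C1: C1-H2 forms and N2-H2 breaks. C1-C3 breaks in the same step, which splits the chain into two molecules. N2-C8 rises to a double bond, C9-C8 drops to a single bond and C3-C9 rises to a double bond. At the saddle point the reacting atoms C1, C3, C9, C8, N2 and H2 form a ring of six atoms.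

In the imine `[H]/[N:2]=[CH:8]/[C:9](C)=[C:3]=C`, N2 now bears a single hydrogen, and C3 is the middle carbon of an allene, with C9 on one side and its methylene end on the other. In vinyl alcohol, `C=[CH:1]O`, C1 bears the former H2 where C3 stood.

Counted from the minimum at the reactant end of the path: electronic energies, gas phase, geometries from B3LYP-D3(BJ)/def2-SVP throughout. From B3LYP/def2-SVP to B3LYP-D3(BJ)/def2-SVP this step's barrier goes from 69.5 kcal/mol to 69.4 kcal/mol: by -0.1 kcal/mol. Its class, 30 steps computed alike, has a median of -0.5 kcal/mol for that change, with eight of ten from -1.4 kcal/mol to 0.0 kcal/mol: this step lies inside that span. The class's median move is small, -0.5 kcal/mol, so it is the allowance that counts; for a next step computed alike expect the barrier at B3LYP-D3(BJ)/def2-SVP within 0.9 kcal/mol of its barrier at B3LYP/def2-SVP plus the class's median: the sum lay that near in eight of ten or more of the steps counted. For this step the sum of 69.5 kcal/mol and the median is 69.0 kcal/mol; the barrier at B3LYP-D3(BJ)/def2-SVP is 69.4 kcal/mol, 0.4 kcal/mol away, within the allowance; without the median the distance is 0.1 kcal/mol; for this one step adding the median widens the miss. This step is one of the 30 steps counted.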